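Which bonds have to be made and which broken, by atom label, on the way through `CC(=O)[N-:9][N+:2](C)=[CH2:3].C[CH:4]=[CH2:7]>>CC(=O)[N:9]1[N:2](C)[CH2:3][C@@H:4](C)[CH2:7]1`?

As drawn, from left to right, this step is a 1,3-dipolar cycloaddition of an azomethine imine to an alkene.

The new bonds are C3-C4 and N9-C7. As drawn, no atoms part company outright. C3-N2 drops to a single bond, and C4-C7 drops to a single bond.

What are the molecules on the left? There are two of them. `[CH2:3]=[N+:2](C)[N-:9]C(C)=O` is the azomethine imine. It has a positive charge on N2 and a negative charge on N9, and its carbon end, C3, is a methylene group with two hydrogens. N9 bears an acetyl group, and N2 bears a methyl group.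

`[CH2:7]=[CH:4]C` is propene, the alkene. C4, the partner of C3, bears a methyl group and one hydrogen. C7, the partner of N9, is a methylene end.

What stands on the right? There is one molecule, `CC(=O)N1C[C@H](C)CN1C`. It is a five-membered ring with two adjacent nitrogen atoms.

Where do the reacting atoms lie in that ring? Its path runs N9, N2, C3, C4, C7 and back to N9. Neither N2 nor N9 carries a formal charge here. C4 is a stereocentre as drawn, with its methyl group on the ring.

Throughout this class two molecules become one; each reaction energy is the difference between the separate, relaxed molecules of the two sides: what the product side has, less what the reactant side has; the level is B3LYP-D3(BJ)/def2-SVP in the gas phase, for geometries and harmonic frequencies too; 298.15 K, every species an ideal gas at 1 atm.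

This step's reaction energy is -47.2 kcal/mol in electronic energy and -28.8 kcal/mol in free energy: a correction of +18.4 kcal/mol.

Two molecules end as one, so free motion has turned into vibration: the entropy term alone comes to +14.6 kcal/mol; beside the entropy term stands +3.8 kcal/mol of zero-point energy and thermal enthalpy.

Over 22,021 computed steps of every class in which two molecules become one (up to 28 non-hydrogen atoms), the median correction is +18.1 kcal/mol, four in five from +16.1 kcal/mol to +19.7 kcal/mol; where no class is known, add 18.1 kcal/mol to the electronic reaction energy and keep a margin of 2.0 kcal/mol. That margin comes from the classes counted, most of them cycloadditions, and does not hold for every class: many steps that join two molecules add only about 15 kcal/mol.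

Within the class, over 238 counted steps, the correction has its median at +18.7 kcal/mol; +17.7 kcal/mol to +19.7 kcal/mol holds four of five; this step lies inside that range.

The reaction energy in free energy of a further step of this class is estimated by its electronic reaction energy plus 18.7 kcal/mol, the margin being 1.0 kcal/mol, as far as that range reaches from the median; what the margin covers is the correction's spread, not the error of a reaction energy.

Worked on this step, the rule by the count of molecules gives -29.1 kcal/mol; computed: -28.8 kcal/mol; 0.3 kcal/mol apart, inside the count's margin of 2.0 kcal/mol.

The class's rule yields -47.2 kcal/mol plus 18.7 kcal/mol, that is -28.5 kcal/mol, and leaves 0.3 kcal/mol to the computed -28.8 kcal/mol: inside the class's margin of 1.0 kcal/mol; here the two rules come equally near.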